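Which bonds are made and which are altered in the step `CCOC(=O)[N-:2]/[N+:4](C)=[N:3]/C.Cl[C:6]#[CH:7]>>CCOC(=O)[N:2]1[N:4](C)[N:3](C)[CH:7]=[C:6]1Cl`? The step drawn here, read from left to right, is a 1,3-dipolar cycloaddition of an azimine to an alkyne.

Two bonds have to be made: N3-C7 forms, and N2-C6 forms. Neither molecule has to lose a bond outright. N3-N4 drops to a single bond, and C7-C6 drops from a triple to a double bond.

The azimine `CCOC(=O)[N-:2]/[N+:4](C)=[N:3]/C` is an open chain of three nitrogen atoms with N4 in the middle. N2 is one end of that chain: it bears the formal negative charge and carries an ethoxycarbonyl group, an ethyl ester on nitrogen. N4 bears the formal positive charge and a methyl group; it is joined to N2 by a single bond as drawn and to N3 by a double bond. N3, the other end, carries a methyl group and no formal charge. The alkyne `[CH:7]#[C:6]Cl` has two carbon atoms joined by a triple bond: C6 carries the chlorine atom and C7 the hydrogen atom. As drawn, the nitrogen end with the methyl group pairs with the hydrogen-bearing carbon, and the nitrogen end with the ester group pairs with the chlorine-bearing carbon. At the saddle point the reacting atoms N2, N4, N3, C7 and C6 form a ring of five atoms.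

The product is a neutral ring of three nitrogen and two carbon atoms, in which N2 now bears C6 beside its ester group, N3 bears C7 beside its methyl group, and the formal charges on N2 and N4 are gone.

Counted from the separated molecules; in this class two molecules meet at the saddle point; all at B3LYP-D3(BJ)/def2-SVP in the gas phase, the geometries and harmonic frequencies too. Zero-point energy is what a molecule's vibrations keep at absolute zero; a barrier takes in its change from starting point to saddle point. The barrier goes from 6.5 kcal/mol in electronic energy to 7.4 kcal/mol with zero-point energy: by +0.9 kcal/mol. Over 338 counted reactions of the class: a median of +1.0 kcal/mol, +0.7 kcal/mol to +1.3 kcal/mol for four in five. A margin of 0.3 kcal/mol around the electronic barrier plus 1.0 kcal/mol took in at least four in five of these reactions: keep it for a further reaction. This reaction's own sum, 7.5 kcal/mol, misses the computed 7.4 kcal/mol by 0.1 kcal/mol: inside the margin.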